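`C/[N+:8]([CH2-:10])=[CH:5]/[C:6](C)=O.c1ccc([C:1]#[CH:4])nc1`

If only the group on C1 changes, what changes along with the barrier?

The reaction, drawn for the 2-pyridyl member: `C/[N+:8]([CH2-:10])=[CH:5]/[C:6](C)=O.c1ccc([C:1]#[CH:4])nc1>>C[N:8]1[CH2:10][C:1](c2ccccn2)=[CH:4][C@@H:5]1[C:6](C)=O`. All six members start from one and the same partner, `C/[N+:8]([CH2-:10])=[CH:5]/[C:6](C)=O`. Reading it atom by atom: C10 is a methylene end with a formal negative charge, and N8 carries the formal positive charge and a methyl group. C5 is doubly bonded to N8 and carries a hydrogen and an acetyl group, attached through C6. The three atoms C10, N8 and C5 make a chain, and the other partner bridges its two ends. That other partner has a carbon-carbon triple bond at the end of its chain. C4 is the terminal carbon with its hydrogen, and C1 bears the group that varies.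

Two bonds form in every member, C5-C4 and C10-C1. No bond breaks as drawn. The triple bond C4-C1 drops to a double bond, and the double bond C5-N8 drops to a single bond. The product of the drawn member is `C[C:6](=O)[C@H:5]1[CH:4]=[C:1](c2ccccn2)[CH2:10][N:8]1C`, and it holds a five-membered ring. Going round that ring: N8, C10, C1, C4, C5, and back to N8. The double bond lies between C1 and C4, the varied group stays on C1, and the acetyl group stays on C5, next to N8.

Now what differs, and only that. In the order I want to keep throughout, the second partners are: for the 2-pyridyl member `[CH:4]#[C:1]c1ccccn1`, for the methylthio member `[CH:4]#[C:1]SC`, for the methoxy member `[CH:4]#[C:1]OC`, for the trifluoromethyl member `[CH:4]#[C:1]C(F)(F)F`, for the hydroxymethyl member `[CH:4]#[C:1]CO`, and for the 3-pyridyl member `[CH:4]#[C:1]c1cccnc1`. The varied group stands directly on a reacting atom, C1, in all of them, and C4 carries its hydrogen in all of them.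

Sorting by the atom bonded directly to C1 gives three kinds. In the 2-pyridyl and the 3-pyridyl member that atom is a carbon of a pyridine ring. These two differ in the place of the ring nitrogen: it is bonded to the attachment carbon in the 2-pyridyl member, and one carbon lies between them in the 3-pyridyl member. In the trifluoromethyl and the hydroxymethyl member the atom is a saturated carbon, bearing three fluorines in one case and two hydrogens and a hydroxyl group in the other. In the methylthio and the methoxy member it is a heteroatom, sulfur in one and oxygen in the other, each with a methyl group behind it.

Open points to check. How high is the barrier in each member? Do the two pyridyl members stand side by side in that order? Do the sulfur and oxygen members? And which other quantity moves along with the barrier?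

Energies now. The level is ωB97M-V/def2-TZVP//B3LYP-D3(BJ)/def2-SVP in the gas phase and the energies are given in electronic energy, unless something else is named; a barrier is counted from the separated molecules. For the six closures, in rising order of the barrier in electronic energy above the separated molecules at ωB97M-V/def2-TZVP//B3LYP-D3(BJ)/def2-SVP in the gas phase: the trifluoromethyl member, 0.1 kcal/mol; the methylthio member, 3.1 kcal/mol, and the 2-pyridyl member, 3.3 kcal/mol, about the same; the hydroxymethyl member, 4.7 kcal/mol, and the 3-pyridyl member, 5.7 kcal/mol, and the methoxy member, 5.7 kcal/mol, about the same. The series spans a range of 5.6 kcal/mol between the lowest and the highest value of the barrier in electronic energy above the separated molecules at ωB97M-V/def2-TZVP//B3LYP-D3(BJ)/def2-SVP in the gas phase in the series. A second count of these barriers comes to a range of 5.8 kcal/mol between the lowest and the highest value of the barrier in electronic energy above the separated molecules at B3LYP-D3(BJ)/def2-SVP in the gas phase in the series.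

First candidate: the reaction energy, taken in the order of the drawings. Starting from the pyridine ring with its nitrogen next to the attachment carbon, the calculation has a reaction energy for the 2-pyridyl member of -75.0 kcal/mol in electronic energy between the separate, relaxed molecules of the two sides at ωB97M-V/def2-TZVP//B3LYP-D3(BJ)/def2-SVP in the gas phase. The sulfur-bearing partner comes next, with a reaction energy for the methylthio member of -73.9 kcal/mol in electronic energy between the separate, relaxed molecules of the two sides at ωB97M-V/def2-TZVP//B3LYP-D3(BJ)/def2-SVP in the gas phase. Its oxygen counterpart shows a reaction energy for the methoxy member of -82.5 kcal/mol in electronic energy between the separate, relaxed molecules of the two sides at ωB97M-V/def2-TZVP//B3LYP-D3(BJ)/def2-SVP in the gas phase. With three fluorines on the attached carbon there stands a reaction energy for the trifluoromethyl member of -78.8 kcal/mol in electronic energy between the separate, relaxed molecules of the two sides at ωB97M-V/def2-TZVP//B3LYP-D3(BJ)/def2-SVP in the gas phase. The hydroxyl-bearing chain brings a reaction energy for the hydroxymethyl member of -72.7 kcal/mol in electronic energy between the separate, relaxed molecules of the two sides at ωB97M-V/def2-TZVP//B3LYP-D3(BJ)/def2-SVP in the gas phase. Back on a pyridine ring, with the nitrogen moved round, the value is a reaction energy for the 3-pyridyl member of -71.7 kcal/mol in electronic energy between the separate, relaxed molecules of the two sides at ωB97M-V/def2-TZVP//B3LYP-D3(BJ)/def2-SVP in the gas phase.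

Does the reaction energy go along with the barrier here?

Among the six members, in eight of the eleven pairs that differ in both, the lower barrier in electronic energy above the separated molecules at ωB97M-V/def2-TZVP//B3LYP-D3(BJ)/def2-SVP in the gas phase goes with the lower reaction energy between the separate, relaxed molecules of the two sides, in the other three with the higher: the two do not go one way together.

Now the two new bonds at the transition state. By bond order is meant the Wiberg bond order in the IAO basis, at B3LYP-D3(BJ)/def2-SVP. How far have they come at that point? In the calculation, the two forming bonds have made 23% of their change in bond order on average at the transition state of the 2-pyridyl member, and the two forming bonds have made 22% of their change in bond order on average at the transition state of the methylthio member. Moving on down the drawings, the two forming bonds have made 21% of their change in bond order on average at the transition state of the methoxy member, and the two forming bonds have made 21% of their change in bond order on average at the transition state of the trifluoromethyl member. For the remaining two, the two forming bonds have made 24% of their change in bond order on average at the transition state of the hydroxymethyl member, and the two forming bonds have made 25% of their change in bond order on average at the transition state of the 3-pyridyl member.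

How evenly do the two bonds move? The synchronicity puts a value on that, and the optimised structures give a synchronicity of 0.97 at the transition state of the 2-pyridyl member, a synchronicity of 0.97 at the transition state of the methylthio member and a synchronicity of 0.77 at the transition state of the methoxy member. The remaining members carry a synchronicity of 0.92 at the transition state of the trifluoromethyl member, a synchronicity of 0.88 at the transition state of the hydroxymethyl member and a synchronicity of 0.95 at the transition state of the 3-pyridyl member.

Then each bond on its own, member by member. At the transition state of the 2-pyridyl member, C10-C1 and C5-C4 are about equally far along. Also, C10-C1 and C5-C4 are about equally far along at the transition state of the methylthio member. With the oxygen on C1, C5-C4 has covered 16% of the way to its product bond order at the transition state of the methoxy member, and C10-C1 has covered 26% of the way to its product bond order. Next, C10-C1 and C5-C4 are about equally far along at the transition state of the trifluoromethyl member. With the hydroxyl-bearing chain, C5-C4 has covered 21% of the way to its product bond order at the transition state of the hydroxymethyl member, and C10-C1 has covered 26% of the way to its product bond order. On the remaining pyridine ring, C5-C4 has covered 27% of the way to its product bond order at the transition state of the 3-pyridyl member, and C10-C1 has covered 24% of the way to its product bond order.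

Where on the path does all this happen? The transition state is early in all six members.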